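Here is the problem as it is set. Propyne adds to an N-acyl imine: `C=[N:8][C:3](=O)CO.C[C:9]#[CH:1]>>C=[N:8]/[C:9](C)=[CH:1]\[C:3](=O)CO`. How high is the barrier, and what is the reaction energy? The answer is wanted in the following convention. The energies are electronic energies at B3LYP-D3/TZVP in the gas phase, each side as the set optimised it, each molecule on its own: the energies and the saddle point come from the RGD1 data set, which assigned the saddle point to this reaction with a trained classifier and reports no path followed from it at a DFT level. Ours are the bond orders (Wiberg, IAO basis) and the IAO charges, at B3LYP-D3(BJ)/def2-SVP on the set's geometries.

Begin with the structures, as you would at the board. In the reactant `C=[N:8][C:3](=O)CO` the nitrogen N8 is bonded to the carbonyl carbon C3. In the product `C=[N:8]/[C:9](C)=[CH:1]\[C:3](=O)CO` the two alkyne carbons stand between them. So C3-N8 breaks, C3-C1 forms, and C9-N8 forms. Which alkyne carbon bonds to which atom? The terminal carbon C1 bonds to C3, and the methyl-bearing C9 bonds to N8. What kind of transition state is that? The reacting atoms C3, N8, C9 and C1 form a ring of four atoms.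

What would you expect from the structures alone? The forecaster reasoned that a four-centre exchange has poor orbital overlap, so the barrier should be high. It reasoned that the lone pair on nitrogen, the electrophilic acyl carbon and a weakened bond between them should take something off. The alkyne would have to bend strongly all the same, and a sigma bond would have to be cleaved. For the geometry the forecaster pictured attack on the carbonyl carbon giving a tetrahedral-like arrangement there, so the new carbon-carbon bond should be fairly advanced. The forecaster thought that the ring would keep C9 and N8 close but that their bond should be longer.

Now the saddle point itself. The optimised structure has C3-C1 at 1.80 Å at the transition state and C9-N8 at 1.99 Å. On the carbon-carbon distance, the forecast of 1.85 Å for C3-C1 came out 0.05 Å too long, which counts as a hit. The forecast of 2.05 Å for C9-N8 came out 0.06 Å too long, which counts as a hit. How far has each new bond come? C3-C1 has made 55% of its change in bond order, and C9-N8 has made 34% of its change in bond order.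

How high is the climb? The calculation gives a barrier of 36.2 kcal/mol above the separate reactants. As to that height, the blind forecast of 55.0 kcal/mol for the barrier came out 18.8 kcal/mol too high. For the balance between the two sides you find a reaction energy that comes to -36.7 kcal/mol. The way back has a reverse barrier of 72.9 kcal/mol above the product.

In short: a barrier of 36.2 kcal/mol above the separate reactants at B3LYP-D3/TZVP; a reaction energy of -36.7 kcal/mol at B3LYP-D3/TZVP.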